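The bonds to be broken in `C[Si](C)(C)Oc1cccc(-[c:4]2[n:6][s:5][c:8](=O)[o:7]2)c1>>C[Si](C)(C)Oc1cccc([C:4]#[N+:6][S-:5])c1.O=[C:8]=[O:7]` are C4-O7 and S5-C8. The step drawn here, read from left to right, is a loss of carbon dioxide from a 1,3,4-oxathiazol-2-one to a nitrile sulfide.

The reactant is built on a five-membered ring of two carbons, one nitrogen, one sulfur and one oxygen, and this ring is joined by a single bond to a benzene ring. Inside the heterocycle, C4 is bonded to N6 and O7, N6 to S5, and S5 and O7 each to C8. Outside the heterocycle, C8 carries a carbonyl oxygen that has no label, and C4 carries the benzene ring. N6 and S5 have no substituent. On the benzene ring, a trimethylsilyloxy group stands meta to C4, with its oxygen joining the ring to a silicon that bears three methyl groups.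

The product side consists of two separate molecules. One is the nitrile sulfide: the benzene ring bears C4 as the carbon of a linear-drawn chain of three atoms, in which N6 carries a formal positive charge and the terminal S5 a formal negative charge. The other is carbon dioxide, in which C8 stands between O7 and the formerly carbonyl oxygen, with a double bond to each.

No bond joins two atoms that were apart in the reactant. C8-O7 rises to a double bond. C4-N6, a double bond in the localised drawing of the ring, is a triple bond in the nitrile sulfide. S5 has N6 as its sole neighbour once S5-C8 is gone.

All energies are electronic energies in the gas phase; a reaction energy is the difference between the separate, relaxed molecules of the two sides; only the level of the energy changes: the geometries are those of B3LYP-D3(BJ)/def2-SVP. The reaction energy of this step is 15.0 kcal/mol at B3LYP-D3(BJ)/def2-SVP, 11.9 kcal/mol at B3LYP-D3(BJ)/def2-TZVP: the reaction energy shifts by -3.1 kcal/mol. Within the class, over 261 counted steps, the shift has a median of -2.9 kcal/mol, eight of ten from -3.2 kcal/mol to -2.2 kcal/mol; this step, one of those counted, lies inside that span. For a further step of this class, the estimate of the reaction energy at B3LYP-D3(BJ)/def2-TZVP is the value at B3LYP-D3(BJ)/def2-SVP less 2.9 kcal/mol, allowing 0.7 kcal/mol, as far as that span reaches from the median; the margin is on the shift between the two levels alone, not on how accurate either level is. For this step the rule yields 15.0 kcal/mol less 2.9 kcal/mol, that is 12.1 kcal/mol, against 11.9 kcal/mol at B3LYP-D3(BJ)/def2-TZVP, a gap of 0.2 kcal/mol, inside the margin. With the geometries unchanged, a better level, ωB97M-V/def2-TZVP, gives this step a reaction energy of +22.1 kcal/mol.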